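`CCO[C:8](=[CH2:2])[CH2:5][N+:3](C)(C)[O-:9]`

Of the bonds C2-O9 and C5-N3, which has to be made and which has to be broken in `CCO[C:8](=[CH2:2])[CH2:5][N+:3](C)(C)[O-:9]>>CCO[C:8]([CH2:2][O:9][N:3](C)C)=[CH2:5]`, and what stands at the reacting atoms on each side of the step? The step drawn here, read from left to right, is a [2,3]-Meisenheimer rearrangement of an allylic amine oxide. C2-O9 has to be made and C5-N3 has to be broken. The reactant `[CH2:2]=[C:8]([CH2:5][N+:3](C)(C)[O-:9])OCC` is the amine oxide: N3 carries a positive formal charge, and O9, bound to it, carries a negative one. Besides O9 and C5, N3 bears two methyl groups. C5 is a methylene carbon, C2 is the terminal methylene carbon of the double bond to C8, and C8, which stands between them, bears an ethoxy group. The atoms O9, N3, C5, C8 and C2 stand in one open chain in the reactant, and the new bond joins its two ends. The product `[CH2:5]=[C:8]([CH2:2][O:9][N:3](C)C)OCC` carries no formal charge on any atom. In it O9 has two bonds, one of them to C2, and N3 has lost its bond to carbon C5 and keeps only the two methyl carbons. C2-C8 drops to a single bond. C8-C5 rises to a double bond, and C5 is now the terminal methylene carbon.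

The geometries, the harmonic frequencies and the energies all come from one level, B3LYP-D3(BJ)/def2-SVP in the gas phase; throughout this class one molecule becomes another; both reaction energies are differences between the reactant and the product, each at its lowest located minimum, product side less reactant side; each species counts as an ideal gas at 1 atm, 298.15 K; what is called the entropy term is minus the temperature times the change of entropy: plus where entropy is lost, minus where it is gained. A correction of -1.9 kcal/mol leads from this step's reaction energy of -15.4 kcal/mol in electronic energy to -17.3 kcal/mol in free energy. As many molecules come out as went in, so free motion is neither won nor lost to speak of: the entropy term alone comes to -1.5 kcal/mol; the remaining -0.4 kcal/mol of the correction comes from zero-point energy and thermal enthalpy. Class aside, over 17,607 computed steps in which one molecule becomes another, none larger than 26 non-hydrogen atoms, the corrections centre on a median of +0.1 kcal/mol, with four in five between -1.6 kcal/mol and +3.1 kcal/mol; where no class is known, the rule by the count of molecules adds nothing to the electronic reaction energy; keep a margin of 3.0 kcal/mol. Within the class, over 91 counted steps, the correction has its median at -1.8 kcal/mol; -2.5 kcal/mol to -1.0 kcal/mol holds four of five; the step told here stands inside that range. To estimate the reaction energy in free energy of a further step of this class, take 1.8 kcal/mol off its electronic reaction energy and allow a margin of 0.8 kcal/mol, that range's farthest reach from its median, which covers at least four in five of the counted steps; the margins told here describe the correction's spread, not the reaction energy's accuracy. Worked on this step, the rule by the count of molecules keeps -15.4 kcal/mol; the calculation has -17.3 kcal/mol; the two lie 1.9 kcal/mol apart, inside the count's margin of 3.0 kcal/mol. By the class's rule the estimate is -15.4 kcal/mol less 1.8 kcal/mol, or -17.2 kcal/mol: a gap of 0.1 kcal/mol to the computed -17.3 kcal/mol, inside that rule's margin of 0.8 kcal/mol; of the two the class's rule lands nearer.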